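`CC1CC1(C)C[CH2:4][OH:1]`

The question is which bonds change in this step and what barrier the step has.

C4, the carbon that reacts, carries the hydroxyl oxygen O1, the two hydrogens H4a and H4b, and a methylene group as its fourth neighbour. O1 carries one hydrogen of its own besides C4. The step as drawn is `CC1CC1(C)C[CH2:4][OH:1]>>[H]/[O+:1]=[C-:4]\CC1(C)CC1C.[H][H]`. The steps of its class are taken from two public data sets and computed anew: those in which the same pattern of bonds between the same elements forms, breaks and changes in order.

The reactant, `CC1CC1(C)C[CH2:4][OH:1]`, is a primary alcohol. Its chain of two carbons runs from the hydroxyl group to a cyclopropane ring, and it ends on a ring carbon that also bears a methyl group. A second ring carbon bears the other methyl group and one hydrogen, and the third ring carbon is a methylene. None of the ring bonds stands among the bonds that change, and the ring with its two methyl groups is the same on both sides of the arrow. The methylene group next to C4 keeps its two hydrogens as well.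

C4-H4a breaks and C4-H4b breaks, and H4a-H4b forms. Both hydrogens of the departing molecule, `[H][H]`, come from C4, and neither comes from O1. C4-O1 rises to a double bond. At the saddle point C4, H4a and H4b form a three-membered ring, and C4-O1 lies outside that ring. In the product `[H]/[O+:1]=[C-:4]\CC1(C)CC1C`, O1 bears its hydrogen and a formal positive charge, and C4, bound now only to O1 and the methylene carbon, bears a formal negative charge.

Counted from the minimum at the reactant end of the path: electronic energies, gas phase, geometries from B3LYP-D3(BJ)/def2-SVP throughout. 92.8 kcal/mol at M06-2X/def2-TZVP, 90.1 kcal/mol at ωB97M-V/def2-TZVP: this step's barrier moves by -2.7 kcal/mol between the two. Among the 75 steps of its class computed alike the median move is -2.8 kcal/mol; between -3.0 kcal/mol and -2.5 kcal/mol lie eight of ten: this step lies inside that span. In eight of ten or more of these steps the class's median, added to the barrier at M06-2X/def2-TZVP, gave the barrier at ωB97M-V/def2-TZVP to within 0.3 kcal/mol: on a next step of the class computed alike allow for that much. For this step too the sum came within the allowance: 90.0 kcal/mol, 0.1 kcal/mol from its barrier at ωB97M-V/def2-TZVP; taken as it is, the barrier at M06-2X/def2-TZVP misses that at ωB97M-V/def2-TZVP by 2.7 kcal/mol; this step is itself among the 75 steps counted.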